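`C[CH:8]=O.[H]/[N:13]=[N:4]/[N:1]=[CH2:10]>>[H]/[N:13]=[N+:4](/[NH:1][CH2-:10])[C:8](C)=O` is the first reaction, and `N[C:2](=O)[O:11]O.C/[CH:12]=[CH:7]/C>>C[C@H:12]([C:2](N)=O)[C@H:7](C)[O:11]O` is the second reaction. When acetaldehyde adds to a chain of nitrogen atoms and hands its aldehyde hydrogen along that chain, and when a peroxy compound delivers its carbamoyl group and its peroxy oxygen to the double bond of butene, which of the two barriers stands higher in electronic energy, which in free energy, and by how much does the gap between them alter from the one kind of energy to the other?

The first reaction starts from acetaldehyde, drawn as `C[CH:8]=O`. Its carbonyl carbon, C8, carries a methyl group, a carbonyl oxygen and the aldehyde hydrogen H8. The other molecule, `[H]/[N:13]=[N:4]/[N:1]=[CH2:10]`, is an open chain of four heavy atoms. N13 stands at one end of the chain, bears a hydrogen and is double-bonded to N4. N4 is single-bonded to N1, and N1 is double-bonded to C10, the methylene end of the chain. Reading across the arrow, C8-H8 breaks. H8 ends on N1, where H8-N1 forms. C8-N4 forms, and the acetyl group now stands on the inner nitrogen N4. C10-N1 drops to a single bond. The product is `[H]/[N:13]=[N+:4](/[NH:1][CH2-:10])[C:8](C)=O`. In it N1 has three single bonds, to N4, to the former H8 and to C10. N4 has four bonds and a formal positive charge, and C10 is a methylene end with a formal negative charge. The methyl group and the carbonyl oxygen on C8 are drawn the same on both sides of the arrow, and N13 keeps its hydrogen. New at the end are an acetyl group on nitrogen, a hydrogen on N1 and a pair of formal charges.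

The second reaction starts from `N[C:2](=O)[O:11]O`. Its carbonyl carbon, C2, carries an amino group, a carbonyl oxygen and O11, and O11 is linked through a peroxide bond to a hydroxy group. The other molecule, `C/[CH:12]=[CH:7]/C`, is butene: C12 and C7 are joined by a double bond, each bears a hydrogen and a methyl group, and the two methyl groups are drawn trans. Across the arrow, C2-O11 breaks. C12-C2 forms, and the carbamoyl group, with its amino group and its carbonyl oxygen intact, now stands on C12. C7-O11 forms, and the hydroperoxy group now stands on C7. C7-C12 drops to a single bond. At the saddle point the reacting atoms C2, O11, C7 and C12 form a ring of four atoms. The product is `C[C@H:12]([C:2](N)=O)[C@H:7](C)[O:11]O`, a saturated chain of four carbon atoms with the carbamoyl group on C12 and the hydroperoxy group on C7. Both of these carbons are drawn as stereocentres, and the whole structure is neutral in every atom.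

In each reaction two bonds form and one breaks, and a further bond that is drawn double at the start is drawn single at the end. In each a carbonyl carbon changes partner and keeps its carbonyl oxygen: in the first reaction it trades a hydrogen for a nitrogen, in the second reaction an oxygen for a carbon. The first reaction ends with formal charges on its product, and the second reaction ends with a neutral one. In the first reaction the aldehyde hydrogen moves, while the other hydrogens stay on the methyl group, the methylene end and the terminal nitrogen. In the second reaction every hydrogen stays on its atom, on the methyl groups, the two alkene carbons, the amino group and the hydroxy group. Placed side by side, the two drawings line up on their changing bonds: one or more of the bonds that form or break in the first reaction end at a hydrogen atom, in the second reaction none does; both start from two molecules and end as one; the two are paired because their electronic barriers lie within 5.0 kcal/mol, their heavy atoms within three, they share no molecule and are not of one class.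

All barriers here stand at ωB97M-V/def2-TZVP on geometries from B3LYP-D3(BJ)/def2-SVP in the gas phase; each barrier is counted from the separated molecules. Zero-point and thermal terms come from a frequency calculation at B3LYP-D3(BJ)/def2-SVP, at 298.15 K. For the first reaction, in kcal/mol: 58.5 in electronic energy, 58.0 with zero-point energy, 56.8 as an enthalpy, 70.6 as a free energy (harmonic, 1 atm), 68.8 as a free energy (low modes after Grimme, 1 M). The second reaction's barrier in kcal/mol: electronic energy 54.7; with zero-point energy 55.3; enthalpy 54.5; free energy (harmonic, 1 atm) 67.7; free energy (low modes after Grimme, 1 M) 66.2. Moving the standard state from 1 atm to 1 M lowers both free-energy barriers by 1.9 kcal/mol at 298.15 K (RT ln 24.46): in each reaction two molecules become one saddle point. The low modes' treatment after Grimme moves the first reaction's barrier by +0.1 and the second's by +0.4 kcal/mol in the last step, apart from the standard state.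

In electronic energy the first reaction's barrier is the higher by 3.8 kcal/mol, in free energy (low modes after Grimme, 1 M) by 2.6 kcal/mol: the gap has shrunk by 1.2 kcal/mol. Zero-point energy changes the first reaction's barrier less the second's by -1.1, the step to enthalpy by -0.4, the step to free energy by +0.6 and the last step by -0.3 kcal/mol; a plus raises the first reaction's barrier against the second's. Of the four steps zero-point energy moves the gap most; in 57 of every 100 pairs of this kind (a hydrogen at the changing bonds in one reaction alone; both from two molecules to one) chosen as this one is, computed alike, in which one step leads at all, the same step leads; what zero-point energy gives, the step to free energy takes back in part. Zero-point energy shifts the first reaction's barrier by -0.5 and the second reaction's by +0.6 kcal/mol; the lower of the two steps is the first reaction's.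

C8-H8 is the bond in acetaldehyde that ties the aldehyde hydrogen to the carbonyl carbon. As drawn, the first reaction starts with seven bonds to hydrogen, the second with eleven. Above 2,500 cm-1 the first reaction has seven modes in the two separate molecules and six at the saddle point, the second eleven and eleven; in both the first count equals the number of bonds to hydrogen atoms; the first reaction has one such mode fewer at its saddle point and one bond to hydrogen that breaks, C8-H8; the second reaction has none fewer and none that breaks. Of the two zero-point steps the modes above 2,500 cm-1 give -3.7 in the first reaction and +0.1 kcal/mol in the second, the lower in the first reaction; all other modes together give +3.2 in the first and +0.5 kcal/mol in the second. In the first reaction all other modes together give back about what the modes above 2,500 cm-1 take. In this pair, as in 67 of 100 of its kind, the lower zero-point step is that of the reaction with a hydrogen among the atoms whose bonds form or break; here every pair of the kind is counted, whichever step leads, and only the two zero-point steps are compared.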